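Student: Which bonds have to be made and broken in `CC(=O)[CH:7]=[N+:5]=[N-:2].CS[C:8](C)=[CH2:3]>>CS[C@:8]1(C)[N:2]=[N:5][C@@H:7](C(C)=O)[CH2:3]1`, and what margin do I keep on a further step of this kind?

Tutor: Two bonds have to be made, C7-C3 and N2-C8, and none breaks outright. As drawn, from left to right, this step is a 1,3-dipolar cycloaddition of a diazo compound to an alkene. Start on the left. The diazo compound `CC(=O)[CH:7]=[N+:5]=[N-:2]` is an open chain: C7 carries one hydrogen and an acetyl group and is doubly bonded to N5, and N5 is doubly bonded to the terminal N2. N5 bears the formal positive charge and N2 the formal negative one. The alkene `[CH2:3]=[C:8](C)SC` has its double bond between C3, a methylene end, and C8, and C8 also bears a methyl group and a methylthio group. The right side is one neutral molecule, `CS[C@@:8]1(C)[CH2:3][C@H:7](C(C)=O)[N:5]=[N:2]1`, a five-membered ring that runs C8, N2, N5, C7, C3 and back to C8. The new bond C7-C3 joins the diazo carbon to the methylene end. The new bond N2-C8 joins the terminal nitrogen to the carbon that carries sulfur. C7-N5 drops to a single bond, and C3-C8 drops to a single bond. The ring's one double bond lies between N2 and N5. C7 and C8 are stereocentres in the product, each drawn with a defined configuration.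

Electronic energies in the gas phase are used throughout; a reaction energy is the difference between the separate, relaxed molecules of the two sides; one set of geometries, optimised at B3LYP-D3(BJ)/def2-SVP, serves both levels. For this step the calculation gives a reaction energy of -28.2 kcal/mol at B3LYP-D3(BJ)/def2-SVP and of -32.6 kcal/mol at ωB97M-V/def2-TZVP; that is a shift of -4.4 kcal/mol. Within the class, over 719 counted steps, the median shift is -5.9 kcal/mol and eight of ten fall between -7.4 kcal/mol and -4.4 kcal/mol; this step, one of those counted, lies at the upper end of that span. As to a further step of the class, the class's rule gives that step's reaction energy at ωB97M-V/def2-TZVP as the one at B3LYP-D3(BJ)/def2-SVP less 5.9 kcal/mol, give or take 1.5 kcal/mol, as far as that span reaches from the median; what the margin covers is the shift's spread among the counted steps, not the error of either level. For this step the rule yields -28.2 kcal/mol less 5.9 kcal/mol, that is -34.1 kcal/mol; at ωB97M-V/def2-TZVP the calculation gives -32.6 kcal/mol, 1.5 kcal/mol away, inside the margin.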